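Faced with `c1coc([C@H:4]([CH:6]=[CH2:8])[S:1][C:2]#[N:9])n1>>c1coc(/[CH:4]=[CH:6]/[CH2:8][N:9]=[C:2]=[S:1])n1`, the forecaster thought at once of the ring on C4. That ring has five atoms, among them one oxygen and one nitrogen, and it stays intact on both sides of the arrow. C4 also bears S1 and a vinyl group, whose far end is C8, while S1 is joined to the cyano carbon C2. In the drawn product N9 sits on C8 and C2 lies between N9 and S1. N9-C8 forms and S1-C4 breaks, C6-C8 drops to a single bond, N9-C2 drops from a triple to a double bond, and C4-C6 and C2-S1 each rise to a double bond. C2 stays bound to both S1 and N9 on both sides of the arrow, so the thiocyanate group travels along the three-carbon chain C4, C6, C8 and ends up attached through N9. The reacting atoms S1, C2, N9, C8, C6 and C4 make up a ring of six atoms at the transition state.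

The step drawn here, read from left to right, is a [3,3]-sigmatropic rearrangement of an allylic cyanate or thiocyanate to an isocyanate or isothiocyanate.

The forecaster reasoned that the new double bond at C4 would be conjugated with the ring and that the product would gain from this. It reasoned that part of this gain should already be felt at the saddle point. The forecaster also expected a partial positive charge on C4 to spread into the ring as the bond to sulfur stretched. The forecaster argued that both effects should bring the barrier beneath that of the bare allyl thiocyanate. The forecaster mistook the cyano nitrogen for a soft nucleophile, though the soft end of a thiocyanate is the sulfur, and judged the carbon-sulfur bond to be long and easily stretched, so it expected the step to be facile for a rearrangement of its kind. The forecaster inferred a barrier height from these arguments. The forecaster expected S1-C4 to be clearly stretched at the saddle point and N9-C8 to remain clearly longer than its final single bond. The forecaster reasoned that bond breaking and bond forming would balance each other, and it concluded that the transition state would be central.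

Now the optimised structures. The path opens with S1-C4 measuring 1.92 Å at the reactant end of the path. Its other end has N9-C8 measuring 1.43 Å at the product end of the path. The saddle point carries a single imaginary frequency of 197i cm-1. Its geometry has S1-C4 measuring 2.67 Å at the transition state. The forecast of 2.45 Å for S1-C4 is 0.22 Å shorter than the calculated value. The new bond stands as N9-C8 measuring 2.27 Å. The forecast of 2.05 Å for N9-C8 is 0.22 Å shorter than the calculated value. The motion at the saddle point is shared between these two bonds. N9-C8 makes up 76% of the stretching of the two forming and breaking bonds in the imaginary mode, and S1-C4 makes up 24% of the stretching of the two forming and breaking bonds in the imaginary mode.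

How far has each bond come? By bond order is meant the Wiberg bond order in the IAO basis, by charge the IAO charge, at B3LYP-D3(BJ)/def2-SVP. The calculation assigns S1-C4 with a bond order of 0.28 at the transition state and N9-C8 with a bond order of 0.23. The ring bonds that shift their order carry C2-S1 with a bond order of 1.49, C4-C6 with a bond order of 1.41 and C6-C8 with a bond order of 1.52. The link between the cyano atoms has N9-C2 with a bond order of 2.44. On the sulfur, the computed charges are 0.22 e on S1 at the reactant end of the path and -0.02 e on S1 at the transition state. S1-C4 stands at 68% of its change in bond order, and N9-C8 stands at 23% of its change in bond order. Bond breaking is thus further ahead of bond forming than the forecaster's guess of a balance implied. The two forming and breaking bonds have made 45% of their change in bond order on average. On the look of the saddle point, the blind forecast that the transition state would be central holds: the saddle point is central. In its detail, at the transition state, S1-C4 is further along than N9-C8, and along the path S1-C4 changes before N9-C8. The path runs in one stage.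

Energy is the remaining question. Unless something else is named, an energy here is an electronic energy at B3LYP-D3(BJ)/def2-TZVP on geometries from B3LYP-D3(BJ)/def2-SVP in the gas phase and a barrier is counted from the reactant at its lowest located minimum. The overall step comes with a reaction energy of -14.1 kcal/mol in electronic energy between the reactant and the product, each at its lowest located minimum at B3LYP-D3(BJ)/def2-TZVP//B3LYP-D3(BJ)/def2-SVP in the gas phase. At B3LYP-D3(BJ)/def2-SVP, in electronic energy, the SMD (solvation model based on density) continuum model of acetonitrile in place of the gas phase lowers the barrier, counted from the reactant at its lowest located minimum, by 2.3 kcal/mol. At B3LYP-D3(BJ)/def2-SVP, in electronic energy, the SMD (solvation model based on density) continuum model of toluene in place of the gas phase lowers the barrier, counted from the reactant at its lowest located minimum, by 1.6 kcal/mol. The height of the climb itself closes the account, across several functionals. With the saddle point and the minima on both sides kept as optimised at B3LYP-D3(BJ)/def2-SVP, the barrier in electronic energy above the reactant at its lowest located minimum in the gas phase comes to 10.7 kcal/mol at B3LYP-D3(BJ)/def2-SVP, 19.6 kcal/mol at M06-2X/6-31G(d), 22.2 kcal/mol at ωB97M-V/def2-TZVP, 20.9 kcal/mol at ωB97X-D/def2-TZVP and 11.7 kcal/mol at B3LYP-D3(BJ)/def2-TZVP. The blind forecast of 23.0 kcal/mol for the barrier in electronic energy above the reactant at its lowest located minimum at B3LYP-D3(BJ)/def2-TZVP//B3LYP-D3(BJ)/def2-SVP in the gas phase lies 11.3 kcal/mol over the calculated value.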